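Which bonds have to be made and broken in `C[BH-:8](C)[O+:2]=[C:4](C)c1ccc(Cl)cc1>>C[B:8](C)[O:2][C@H:4](C)c1ccc(Cl)cc1`? H8-C4 has to form, and B8-H8 has to break. C4-O2 is drawn as a double bond on the left and as a single bond on the right, so it drops to a single bond. B8-O2 is drawn as a single bond on both sides.

The step drawn here, read from left to right, is a hydride shift from boron to carbon in the Lewis adduct of a borane and a carbonyl compound.

Now take the left-hand molecule atom by atom. What does B8 carry? Two methyl groups and H8, and it is also bonded to O2, so you count four neighbours on boron, and boron bears a formal negative charge. O2 bears the formal positive charge and stands between B8 and C4. And C4? It has three neighbours as drawn: O2, the carbon of a methyl group and a carbon of a benzene ring. That ring carries a chlorine at the position para to C4.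

What about the right-hand molecule? You will find no formal charges on it. B8 has three neighbours: its two methyl groups and O2. O2 stands between B8 and C4 here as well, joined to each by a single bond. C4 has four different neighbours: the former H8, O2, the methyl group and the chlorinated ring. It is drawn with one defined configuration, so the product as written is a single stereoisomer.

Where does H8 travel? It starts on B8 and ends on C4. Both of those atoms are bonded to O2 in the left-hand molecule, so H8 passes between two neighbours of one oxygen atom. What stays where it is? The two methyl groups remain on B8, the methyl group and the ring remain on C4, the chlorine remains on its ring carbon, and O2 keeps both of its neighbours.

At B3LYP-D3(BJ)/def2-SVP in the gas phase: electronic energies, counted from the minimum at the reactant end of the path; a bond's progress is the share made of its change in Wiberg bond order between the path's two ends.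

This step's barrier is 13.0 kcal/mol and its reaction energy -37.1 kcal/mol.

The saddle point has H8-C4 at 1.92 Å (bond order 0.11) and B8-H8 at 1.27 Å (bond order 0.77).

The 85 steps of its class, computed alike, have a median of 10% for how far the two forming and breaking bonds have come at the saddle point, and eight of ten lie between 4% and 14%; here it is 14% on the mean: this step lies at the upper edge of that span, within a point of its end.

Of these steps the half with a reaction energy of -37.5 kcal/mol or under has its saddle points at a median of 12%, the other half at 10%: 2 points apart, the more downhill half the further along, but step by step the tie is weak (a correlation of -0.16 between reaction energy and progress; short of -0.50): in this class the two halves do not part clearly; this step is of the less downhill half.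

Its class beside two others computed alike, in the order of their median reaction energies; each gives that median and the median of how far the bonds have come at the saddle points: this step's own class, 85 steps: -37.5 kcal/mol, 10%; 33 steps of the kind a four-centre beta-elimination of a 2-substituted ethylsilane: -6.3 kcal/mol, 54%; 181 steps of the kind a retro-Diels-Alder loss of an alkyne from a 7-oxanorbornadiene to a furan: +11.1 kcal/mol, 60%.

On a next step of this step's class allow for 6 points to either side of the class's median: eight of ten or more of its steps lie within that.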